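`C[C:1]1=[C:5](c2ccco2)[C@H:8]2CC[C@@H:3]1[C:4]2=[O:6]`

Question: how far does the barrier of the step below differ from one level of theory to the next?

C3 and C8 are the two bridgeheads of a bicyclic skeleton. The carbonyl carbon C4 is the one-atom bridge between them, bonded to both and double-bonded to O6. C3 has C1 as a neighbour, and C1 carries a methyl group; C8 has C5 as a neighbour, and C5 carries a furan ring. C1 and C5 are joined by the drawn double bond, and two methylene groups form the remaining bridge between C3 and C8. The reaction as drawn is `C[C:1]1=[C:5](c2ccco2)[C@H:8]2CC[C@@H:3]1[C:4]2=[O:6]>>C[C:1]1=[CH:3]CC[CH:8]=[C:5]1c1ccco1.[C-:4]#[O+:6]`. The step drawn here, read from left to right, is a cheletropic loss of carbon monoxide from a cyclic ketone to a diene.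

Reading the two sides, C8-C4 and C3-C4 break, and C4 and O6 leave as carbon monoxide. The six-membered ring remains. In that ring, C8-C5 rises to a double bond, C1-C3 rises to a double bond, and C5-C1 drops to a single bond; outside it, C4-O6 rises to a triple bond.

How high is the saddle point between these two sides? How much does that figure differ from level to level? And what does the reaction energy come to at each level? The saddle point and the minima on both sides were optimised at B3LYP-D3(BJ)/def2-SVP in gas phase, and every other level here is a single point on those structures. For all energies below, barriers are counted from the reactant at its lowest located minimum; unless something else is named they are given in electronic energy, in the gas phase, at B3LYP-D3(BJ)/def2-SVP.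

The shifts come first, with the two levels that share a basis set at the head. For the first of these, in electronic energy in the gas phase, the change from B3LYP-D3(BJ)/def2-SVP to B3LYP/6-31G(d)//B3LYP-D3(BJ)/def2-SVP moves the barrier, counted from the reactant at its lowest located minimum, by 0.6 kcal/mol, which counts as about the same. Within the same basis set, in electronic energy in the gas phase, the change from B3LYP-D3(BJ)/def2-SVP to M06-2X/6-31G(d)//B3LYP-D3(BJ)/def2-SVP raises the barrier, counted from the reactant at its lowest located minimum, by 1.2 kcal/mol. Of the remaining two levels, the first brings this shift: in electronic energy in the gas phase, the change from B3LYP-D3(BJ)/def2-SVP to PBE0-D3(BJ)/def2-TZVP//B3LYP-D3(BJ)/def2-SVP raises the barrier, counted from the reactant at its lowest located minimum, by 4.6 kcal/mol. Finally, in electronic energy in the gas phase, the change from B3LYP-D3(BJ)/def2-SVP to ωB97X-D/6-311+G(d,p)//B3LYP-D3(BJ)/def2-SVP raises the barrier, counted from the reactant at its lowest located minimum, by 5.8 kcal/mol.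

What, then, are the barriers themselves? With the saddle point and the minima on both sides kept as optimised at B3LYP-D3(BJ)/def2-SVP, the barrier in electronic energy above the reactant at its lowest located minimum in the gas phase comes to 37.7 kcal/mol at B3LYP-D3(BJ)/def2-SVP, 37.1 kcal/mol at B3LYP/6-31G(d), 39.0 kcal/mol at M06-2X/6-31G(d), 42.4 kcal/mol at PBE0-D3(BJ)/def2-TZVP and 43.5 kcal/mol at ωB97X-D/6-311+G(d,p).

Now the reaction energies, in the same order of levels. The step from the ketone to the diene and carbon monoxide carries a reaction energy in electronic energy between the separate, relaxed molecules of the two sides at B3LYP-D3(BJ)/def2-SVP in the gas phase that comes to 15.8 kcal/mol. Next comes a reaction energy in electronic energy between the separate, relaxed molecules of the two sides at B3LYP/6-31G(d)//B3LYP-D3(BJ)/def2-SVP in the gas phase that comes to 11.6 kcal/mol. The calculation then gives a reaction energy in electronic energy between the separate, relaxed molecules of the two sides at M06-2X/6-31G(d)//B3LYP-D3(BJ)/def2-SVP in the gas phase that comes to 13.5 kcal/mol. After that stands a reaction energy in electronic energy between the separate, relaxed molecules of the two sides at PBE0-D3(BJ)/def2-TZVP//B3LYP-D3(BJ)/def2-SVP in the gas phase that comes to 21.8 kcal/mol. Finally there is a reaction energy in electronic energy between the separate, relaxed molecules of the two sides at ωB97X-D/6-311+G(d,p)//B3LYP-D3(BJ)/def2-SVP in the gas phase that comes to 14.9 kcal/mol.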